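Start with what sits on the reacting atoms in the reaction as drawn: `[CH2:7]=[N+:4]=[N-:5].O=C1C=CC(=O)N1C[CH:8]=[CH2:1]>>O=C1C=CC(=O)N1C[C@H:8]1[CH2:7][N:4]=[N:5][CH2:1]1`. On the left stands diazomethane, `[CH2:7]=[N+:4]=[N-:5]`, and its reacting carbon, C7, carries two hydrogens and N4 and bears no other group. The alkene partner is `[CH2:1]=[CH:8]CN1C(=O)C=CC1=O`. Its methylene end, C1, carries two hydrogens and is double-bonded to C8. C8 carries one hydrogen and a methylene link, and that link runs to the imide nitrogen. The imide is a five-membered ring with two carbonyl groups, one on each side of that nitrogen, and the ring also holds a second carbon-carbon double bond between the two carbonyl carbons. So the carbonyl groups sit on the far side of the link, and C8 and C1 carry hydrogens and that one side chain. The ring double bond of the imide stands unchanged in the product, `O=C1C=CC(=O)N1CC1CN=NC1`.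

The step drawn here, read from left to right, is a 1,3-dipolar cycloaddition of a diazo compound to an alkene.

Now read along the diazo unit: C7, then N4, then N5. N4 carries the formal positive charge and N5 the formal negative charge. Two bonds form. C7-C8 forms between the diazo carbon and the alkene carbon that bears the side chain. N5-C1 forms between the end nitrogen and the methylene end of the alkene. Nothing is lost from either molecule, and no hydrogen moves, so every atom of the two reactants turns up in the product. C7-N4 drops to a single bond. C8-C1 drops to a single bond. N4-N5 is drawn as a double bond on both sides of the arrow.

The product has a five-membered ring of C8, C7, N4, N5 and C1, and it carries no formal charges. C7 and C1 are now ring methylene groups, one on each side of the nitrogen pair, and both are bonded to C8. C8 keeps its hydrogen and its side chain and is drawn with a stereo mark, but it is not a stereocentre, since only the labels tell its two ring arms apart. At the saddle point the reacting atoms form a ring of five atoms.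

How far a bond has come means the share that it has made of its change in Wiberg bond order between the path's two ends; energies are electronic, at B3LYP-D3(BJ)/def2-SVP, in the gas phase, counted from the complex of the two partners. The step has a barrier of 16.8 kcal/mol and a reaction energy of -30.5 kcal/mol. At the saddle point C7-C8 measures 2.21 Å (bond order 0.37) and N5-C1 measures 2.28 Å (bond order 0.32). There the two forming bonds have come 34% of their way on the mean; in its class, 657 steps computed alike, the median is 34% and eight of ten lie between 27% and 39%: this step lies inside that span. Cut in two at their median reaction energy, -23.3 kcal/mol, these steps part so: the more downhill half has its saddle points at a median of 32%, the other half at 37%: in this class the bonds have come less far at the saddle points of the more downhill steps; this step is of the more downhill half. Three classes computed alike, in the order of their median reaction energies, each with that median and with the median of how far the bonds have come at its saddle points: a 1,3-dipolar cycloaddition of a nitrile imine to an alkyne, 149 steps: -107.9 kcal/mol, 15%; this step's class, 657 steps: -23.3 kcal/mol, 34%; a cheletropic loss of carbon monoxide from a cyclic ketone to a diene, 333 steps: +28.4 kcal/mol, 58%. A next step of this step's class has 7 points to allow for around the class's median: eight of ten or more of its steps keep within that; less far the more downhill that next step is. At the more reliable ωB97M-V/def2-TZVP the median reaction energy for this step's class would be about -31 kcal/mol in place of -23.3 kcal/mol.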